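One bond has to be made and one has to be broken in `CC[C:7](=[O:8])[C@@:6]([O-:1])([OH:4])[CH2:2]C#N>>CC[C@@:7]([O-:8])([C:6](=[O:1])[OH:4])[CH2:2]C#N`: C2-C7 forms and C6-C2 breaks. As drawn, from left to right, this step is a 1,2-shift of a carbon group in the hydroxide adduct of an aliphatic 1,2-diketone, the migration step of the benzilic acid rearrangement.

In the left-hand structure C6 carries four groups: O1 with the negative charge, the hydroxyl oxygen O4, the methylene carbon C2 with its cyano group, and C7. C7 is a ketone carbon, double-bonded to O8 and joined to an ethyl group. In the right-hand structure C7 carries O8, now with the negative charge, the ethyl group, C2 and C6. C6 has become the carbon of a carboxylic acid group, with O1 as its carbonyl oxygen and O4 as its hydroxyl oxygen. The methylene carbon C2 thus moves from C6 to the neighbouring C7, while C6 and C7 stay bonded to each other. C7-O8 drops to a single bond and O1-C6 rises to a double bond. The ethyl group stays on C7 and the cyano group stays on C2. What the two structures leave open is the height of the barrier and the timing of the changes in C2-C7 and C6-C2.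

Two conventions apply from here on. Read every energy as electronic energy at B3LYP-D3(BJ)/ma-def2-SVP (with p functions on hydrogen) in a conductor-like polarizable continuum model of water unless the sentence names something else, and every barrier as measured from the minimum at the reactant end of the path; the geometries were optimised in that medium too. By bond order is meant the Wiberg bond order in the IAO basis.

For the atoms C2, C6 and C7, at 1% of the stretch of the path in which the bonds change the electronic energy at B3LYP-D3(BJ)/ma-def2-SVP (with p functions on hydrogen) in a conductor-like polarizable continuum model of water is 3.3 kcal/mol above the minimum at the reactant end of the path, with C2-C7 at 2.40 Å (bond order 0.02), C6-C2 at 1.63 Å (0.81). Where on the stretch does the transition state lie? The transition state comes at 25% of the stretch of the path in which the bonds change. How high does it stand? The calculation places the climb at a barrier of 9.2 kcal/mol at B3LYP-D3(BJ)/ma-def2-SVP (with p functions on hydrogen) in a conductor-like polarizable continuum model of water, in electronic energy, above the minimum at the reactant end of the path. Beside it stands a barrier of 12.8 kcal/mol at ωB97M-V/def2-TZVP//B3LYP-D3(BJ)/ma-def2-SVP (with p functions on hydrogen) in a conductor-like polarizable continuum model of water, in electronic energy, above the minimum at the reactant end of the path.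

How far have the two bonds come at that saddle point? At the transition state the two forming and breaking bonds stand, on average, at 35% of their change in bond order; under 40% counts as early and over 60% as late, so it is early; the per cent of the stretch measures something else, the place on the way. Which of the two has moved on further there? At the transition state, C6-C2 is further along than C2-C7. Do C2-C7 and C6-C2 change together or one after the other? Along the path C2-C7 lags behind C6-C2. Where on the stretch does each reach the middle of its change? C6-C2 reaches half of its change at 21% of the stretch of the path in which the bonds change, and C2-C7 reaches half of its change at 76% of that stretch.

At C2, the atom shared by both bonds, at 51% of the stretch of the path in which the bonds change the electronic energy at B3LYP-D3(BJ)/ma-def2-SVP (with p functions on hydrogen) in a conductor-like polarizable continuum model of water is 7.4 kcal/mol above the minimum at the reactant end of the path, with C2-C7 at 2.43 Å (bond order 0.21), C6-C2 at 2.50 Å (0.13). The point at 51% of that stretch is not the path's end: its energy stands 13.0 kcal/mol above the minimum at the product end of the path. The calculation assigns the step a -5.6 kcal/mol reaction energy at B3LYP-D3(BJ)/ma-def2-SVP (with p functions on hydrogen) in a conductor-like polarizable continuum model of water, in electronic energy, between the minima at the two ends of the path.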